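Which bonds change in `C[CH:3]=[C:1]=O.COC[CH:5]=[O:4]>>COC[C@H:5]1[C@@H:3](C)[C:1](=O)[O:4]1`, and how high is the barrier of this step?

C3-C5 forms and C1-O4 forms, while C3-C1 drops to a single bond and C5-O4 drops to a single bond. These are the four bonds that change, and all four lie among the same four atoms, two from each partner.

On one side stands the ketene `C[CH:3]=[C:1]=O`. C1 carries two double bonds, one to C3 and one to its own oxygen, and C3 carries a methyl group and a hydrogen. On the other side stands the aldehyde `COC[CH:5]=[O:4]`. C5 carries a double bond to O4, a hydrogen and a methylene group, and that methylene group carries a methoxy group. Both partners are open chains, so any ring has to come from the new bonds.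

Now count the neighbours of each atom. C1 has two in the ketene and three in the product: C3, its own oxygen and O4. C3 has three and then four, the new one being C5. C5 has three and then four, the new one being C3. O4 has one and then two, the new one being C1.

The product `COC[C@@H:5]1[O:4][C:1](=O)[C@@H:3]1C` holds a four-membered ring, a lactone, whose atoms run C1, C3, C5, O4 and back to C1. C1 keeps its own oxygen as a double bond outside the ring, C3 keeps the methyl group, and C5 keeps the methylene group with its methoxy group. C3 and C5 are both drawn with a defined configuration. Every atom of both partners stays in the product, and nothing leaves. The drawing settles which bonds change; the height of the step belongs to the calculation.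

Energies are electronic, at B3LYP-D3(BJ)/def2-SVP; the barrier is counted from the complex of the two partners; each number in a solvent rests on single points at the gas-phase geometries and is set against the gas phase; 0.5 kcal/mol or less counts as about the same. For this step the calculation finds a barrier of 24.8 kcal/mol in the gas phase. In acetonitrile the conductor-like model lowers the barrier by 1.4 kcal/mol and SMD lowers it by 1.8 kcal/mol. In toluene the conductor-like model lowers the barrier by 0.7 kcal/mol and SMD lowers it by 1.0 kcal/mol. Acetonitrile leaves the barrier 0.7 kcal/mol below where toluene leaves it, both in the conductor-like model. By charge is meant the IAO charge.

The labelled atoms are C1, the ketene carbon bearing the oxygen; C3, the ketene carbon bearing the methyl group; C5, the carbonyl carbon of the aldehyde; and O4, its carbonyl oxygen; at these atoms C3-C5 forms, C1-O4 forms, C3-C1 drops to a single bond and C5-O4 drops to a single bond.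

Signs aside, the labelled atoms bear about as much charge at the transition state as at the reactant end of the path. In every 100 steps computed alike whose labelled atoms bear about as much charge, signs aside, at the transition state, acetonitrile in the conductor-like model lowers the barrier in 51, raises it in 16 and leaves it about the same in 33: this step belongs to the 51 with the lower barrier; in SMD acetonitrile lowers this step's barrier.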